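`c1ccc([N+:7](=[CH2:8])[O-:6])cc1.COC(=O)O[CH:5]=[CH2:1]`

Two bonds have to be made, C8-C5 and O6-C1, and none has to be broken outright. I write the reaction down: `c1ccc([N+:7](=[CH2:8])[O-:6])cc1.COC(=O)O[CH:5]=[CH2:1]>>COC(=O)O[C@@H:5]1[CH2:8][N:7](c2ccccc2)[O:6][CH2:1]1`. As drawn, from left to right, this step is a 1,3-dipolar cycloaddition of a nitrone to an alkene.

I read the left side. In `[CH2:8]=[N+:7]([O-:6])c1ccccc1`, N7 carries the phenyl ring, is double-bonded to the methylene carbon C8 and is single-bonded to O6. N7 has a positive formal charge and O6 a negative one. In `[CH2:1]=[CH:5]OC(=O)OC`, C5 is double-bonded to the methylene end C1. C5 also carries the methoxycarbonyloxy group through an oxygen atom, and it has one hydrogen.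

Now the right side, `COC(=O)O[C@H:5]1[CH2:1][O:6][N:7](c2ccccc2)[CH2:8]1`. I walk the new ring: C5, C8, N7, O6, C1, and back to C5. That makes five atoms. C8 lands on the substituted carbon C5. O6 lands on the methylene end C1. N7 and O6 stay joined in the drawing. N7 keeps its phenyl ring, a six-membered ring on both sides, and the drawing leaves that ring alone. C5 keeps its methoxycarbonyloxy group and its hydrogen. C8 and C1 each have two hydrogens on both sides. Both formal charges are gone. C5 is now a stereocentre as drawn.

I fix one convention. Bond orders are Wiberg bond orders in the IAO basis. C8-N7 drops to a single bond. C5-C1 drops to a single bond. This is the endo path, and the methoxycarbonyloxy group is the reference group.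

Energies next. Energies are given in electronic energy at B3LYP-D3(BJ)/def2-SVP in the gas phase and a barrier is counted from the complex of the two partners, unless something else is named. The path runs in one stage. I put my eye on C8-C5 and O6-C1: the point at 24% of the stretch of the path in which the bonds change has an electronic energy at B3LYP-D3(BJ)/def2-SVP in the gas phase of 8.8 kcal/mol above the complex of the two partners, with 2.41 Å for C8-C5 (bond order 0.16), 2.36 Å for O6-C1 (0.14).

Where does the transition state lie? 47% of the stretch of the path in which the bonds change lies before the transition state. How high is it? In the calculation the step has a 12.7 kcal/mol barrier in electronic energy above the complex of the two partners at B3LYP-D3(BJ)/def2-SVP in the gas phase. Right beside it I set a 16.2 kcal/mol barrier in electronic energy above the complex of the two partners at ωB97M-V/def2-TZVP//B3LYP-D3(BJ)/def2-SVP in the gas phase. How far have the bond changes come at that transition state? Judged by how far the bond changes have come at the transition state, 38% on average (under 40% early, over 60% late), the transition state is early; the per cent of the stretch says where it lies on the way, which is another measure.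

I go on and check C8-C5 and O6-C1 again: the point at 50% of the stretch of the path in which the bonds change has an electronic energy at B3LYP-D3(BJ)/def2-SVP in the gas phase of 12.5 kcal/mol above the complex of the two partners, with 2.08 Å for C8-C5 (bond order 0.47), 2.12 Å for O6-C1 (0.39). From the point at 50% of that stretch the energy has 39.0 kcal/mol yet to fall to the minimum at the product end of the path. The calculation gives a reaction energy that comes to -26.5 kcal/mol in electronic energy between the minima at the two ends of the path at B3LYP-D3(BJ)/def2-SVP in the gas phase.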